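Given `COC(=O)[C:3]1=[C:2](C)[C@@H:10]2[CH:1]=[CH:5][C@H:6]1[CH2:9][CH2:11]2>>COC(=O)[c:3]1[c:2](C)[cH:10][cH:1][cH:5][cH:6]1.[CH2:9]=[CH2:11]`, which bonds have to be made and broken, named by atom label, and what stands on each side?

The step drawn here, read from left to right, is a retro-Diels-Alder loss of an alkene from a bicyclooctadiene to an arene.

Two bonds break, C10-C11 and C6-C9, and each of them joins a bridgehead carbon to the saturated bridge. The reactant is a single molecule: a six-membered ring of C10, C2, C3, C6, C5 and C1, whose opposite carbons C6 and C10 are spanned by the two-carbon bridge C9-C11. Its two double bonds are C2-C3 and C1-C5. C2 carries a methyl group and C3 a methyl ester group, so the substituted double bond lies between the bridgeheads on one side of the ring, while C1 and C5 each carry one hydrogen. C6 and C10 also carry one hydrogen each, and they are the two stereocentres of the drawing.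

The product side holds two molecules. The bridge departs as ethene, in which C9-C11 rises to a double bond. The six-membered ring becomes the arene, a methyl benzoate with its methyl substituent ortho to the ester group. C2-C3 and C1-C5, drawn double in the reactant, are now bonds of the arene ring, as are C10-C2, C10-C1, C3-C6 and C6-C5, drawn single there. Neither product has a stereocentre.

Each reaction energy is the difference between the separate, relaxed molecules of the two sides: what the product side has, less what the reactant side has; in this class one molecule becomes two; the level is B3LYP-D3(BJ)/def2-SVP in the gas phase, for geometries and harmonic frequencies too; each species counts as an ideal gas at 1 atm, 298.15 K. This step's reaction energy: 1.4 kcal/mol in electronic energy, -14.8 kcal/mol in free energy; the correction is -16.2 kcal/mol. -13.1 kcal/mol is the entropy term by itself: splitting one molecule into two trades vibration for translation and rotation; the rest of the correction, -3.1 kcal/mol, is zero-point energy and thermal enthalpy. Taking every class together, over 8,144 computed steps in which one molecule becomes two, none larger than 24 non-hydrogen atoms, the correction has a median of -15.1 kcal/mol, and four in five lie between -17.1 kcal/mol and -13.3 kcal/mol; where no class is known, take 15.1 kcal/mol off the electronic reaction energy and keep a margin of 2.0 kcal/mol. That margin comes from the steps counted, most of which lose a small molecule, and does not hold for every class: many steps that split a molecule take off about 18 kcal/mol. Among 149 counted steps of this class the median correction is -16.5 kcal/mol; -17.0 kcal/mol to -15.8 kcal/mol holds four in five; this step lies inside that range. Knowing the class sharpens the estimate: take 16.5 kcal/mol off the electronic reaction energy of a further step to reach the one in free energy, margin 0.7 kcal/mol, that range's farthest reach from its median; neither margin says how accurate a reaction energy is at this level: each measures the spread of the correction. This step by the coarser rule: -13.7 kcal/mol, against -14.8 kcal/mol from the calculation, a gap of 1.1 kcal/mol, inside that rule's margin of 2.0 kcal/mol. By the class's median, 1.4 kcal/mol less 16.5 kcal/mol, the estimate for this step is -15.1 kcal/mol: a gap of 0.3 kcal/mol to the computed -14.8 kcal/mol, inside the class's margin of 0.7 kcal/mol; of the two the class's rule lands nearer.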